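Start with me at the reactant end of the path, before any bond has started to change, where the molecule is `c1cc(C/[C:2](=[O+:3]/[O-:8])[CH2:1]c2ccncc2)ccn1`. What do you have in front of you? Read the labels and you find a central carbon, C2, doubly bonded to O3. O3 carries a formal positive charge and is bonded in turn to O8, the end oxygen, which carries a formal negative charge. The two charges cancel, and the molecule as a whole is neutral. What else sits on C2? It has two other neighbours, and both are methylene groups. One of them is C1, which holds H1, the hydrogen to watch, along with a second hydrogen and a pyridine ring. The other methylene group has no label, and it also bears a pyridine ring. Each of the two rings is attached through the carbon opposite its nitrogen.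

Now jump to the other end of the path, to `c1cc(C/[C:2]([O:3][OH:8])=[CH:1]/c2ccncc2)ccn1`. What has happened there? The former H1 sits on O8, O3 and O8 make up a hydroperoxy group on C2, and both formal charges are gone. C2 is doubly bonded to C1.

The step drawn here, read from left to right, is a 1,4-shift of a hydrogen from the syn alkyl group of a carbonyl oxide to its end oxygen.

Which bonds are involved, then? Two are drawn as forming or breaking: H1-O8 forms and H1-C1 breaks. H1 thus passes from a carbon to an oxygen, and the oxygen that takes it is two atoms along from C2, counting through O3. What happens to the bonds in between? Compare the two drawings: C1-C2 rises to a double bond, and C2-O3 drops to a single bond. And the groups at the reacting atoms? The pyridine ring stays on C1 throughout, and C1 ends up with one hydrogen. So the new double bond carries that ring directly at C1. At C2, the unlabelled methylene group stays in place with its ring, and it takes no part in any change as drawn. C2 ends up bearing O3, C1 and that methylene group.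

Energies are electronic, at B3LYP-D3(BJ)/def2-SVP in the gas phase, counted from the minimum at the reactant end of the path; how far a bond has come means the share made of its change in Wiberg bond order between the path's two ends. The step has a barrier of 17.4 kcal/mol and a reaction energy of -17.3 kcal/mol. At the saddle point H1-O8 measures 1.34 Å (bond order 0.39) and H1-C1 measures 1.36 Å (bond order 0.47). The 54 steps of its class, computed alike, have a median of 44% for how far the two forming and breaking bonds have come at the saddle point, and eight of ten lie between 42% and 48%; here it is 46% on the mean: this step lies inside that span. Halved at the median of their reaction energies, -17.3 kcal/mol, these steps show a median of 43% at the saddle points of the more downhill half and of 46% in the other half: 3 points apart, the more downhill half the less far along, but step by step the tie is weak (a correlation of +0.27 between reaction energy and progress; under +0.50): in this class the two halves do not part clearly; this step is of the more downhill half. Three classes computed alike, in the order of their median reaction energies, each with that median and with the median of how far the bonds have come at its saddle points: 80 steps of the kind an oxidation of a sulfide or thiophene at sulfur by a peracid: -41.9 kcal/mol, 26%; this step's own class, 54 steps: -17.3 kcal/mol, 44%; 389 steps of the kind a cheletropic loss of carbon monoxide from a cyclic ketone to a diene: +28.9 kcal/mol, 58%. On a next step of this step's class allow for 4 points to either side of the class's median: eight of ten or more of its steps lie within that. At the more reliable ωB97M-V/def2-TZVP the median reaction energy for the oxidation of a sulfide or thiophene at sulfur by a peracid would be about -52 kcal/mol in place of -41.9 kcal/mol.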